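The bond that has to be made in `C[N+:1](=[CH2:8])[C-:3](C(F)(F)F)[C:4](C1CCC1)=[O:7]>>C[N:1]1[CH2:8][O:7][C:4](C2CCC2)=[C:3]1C(F)(F)F` is C8-O7, between the methylene end on N1 and the carbonyl oxygen. The step drawn here, read from left to right, is a ring closure of an acyl azomethine ylide to a 4-oxazoline. The reactant is an open chain with formal charges on adjacent atoms, positive on N1 and negative on C3. N1 carries a methyl group, a double bond to the methylene carbon C8 and a single bond to C3. C3 bears a trifluoromethyl group and is joined to the carbonyl carbon C4, which carries a cyclobutyl group and a double bond to O7. The product is a neutral five-membered ring with one double bond. Its ring atoms, in sequence, are N1, C8, O7, C4 and C3. No bond is drawn as gone on the product side. N1-C8 drops to a single bond, and so does C4-O7, whose oxygen now has two single bonds, to C8 and C4. C3-C4 rises to a double bond. In the product N1 has three single bonds, to its methyl group, C8 and C3, and the two formal charges are absent. A reaction energy is the difference between the reactant and the product, each at its lowest located minimum; the geometries come from B3LYP-D3(BJ)/def2-SVP and stay the same at both levels; electronic energies in the gas phase are used throughout. For this step the calculation gives a reaction energy of -11.5 kcal/mol at B3LYP/def2-SVP and of -10.6 kcal/mol at B3LYP-D3(BJ)/def2-SVP: a shift of +0.9 kcal/mol. Within the class, over 55 counted steps, the median shift is +1.0 kcal/mol, with eight of ten between +0.4 kcal/mol and +1.7 kcal/mol; among those counted, this step lies inside that span. With a further step of this class in hand, the class's rule gives that step's reaction energy at B3LYP-D3(BJ)/def2-SVP as the one at B3LYP/def2-SVP plus 1.0 kcal/mol, usually to within 0.7 kcal/mol (how far that span reaches from its median); what the margin covers is the shift's spread among the counted steps, not the error of either level; 0.7 kcal/mol of margin on a median of 1.0 kcal/mol is more than half: what carries to a further step is the direction of the shift more than its size. For this step the rule yields -11.5 kcal/mol plus 1.0 kcal/mol, that is -10.5 kcal/mol, where B3LYP-D3(BJ)/def2-SVP gives -10.6 kcal/mol, 0.1 kcal/mol away, inside the margin; the rule aside, 0.9 kcal/mol separates the value at B3LYP/def2-SVP from the value at B3LYP-D3(BJ)/def2-SVP.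

How often such an estimate holds was counted on some computed cases of the class; for further cases it may hold less often.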